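The reactant `O[C:4]1(O)[O:5][CH2:6][O:2]1` is a ring of four atoms in which carbons and oxygens alternate. C4 carries two hydroxyl groups outside the ring and is bonded to both ring oxygens, O5 and O2. C6 is a methylene carbon, bonded to the same two ring oxygens and otherwise only to hydrogen. The products are `O=C(O)O` and `C=O`.

Which bonds must change can be read from the drawing. C4-O2 breaks and C6-O5 breaks, so the ring falls into two fragments. C4-O5 rises to a double bond, and C6-O2 rises to a double bond.

What would one expect from the structures alone? The forecaster reasoned that the two ring carbons differ in what they can bear. It reasoned that stretching C4-O2 should build positive charge on C4, where three neighbouring oxygens could support it with their lone pairs. A methylene carbon should offer much less support, so the forecaster expected C4-O2 to change before C6-O5. It pictured a climb carried by the C4-O2 stretch, and it expected a second phase in which C6-O5 would give way, so that the path would run in two stages through one transition state. The forecaster judged that this transition state should lie midway between the two ends. The forecaster thought that the opening of the small ring and the support at C4 should keep the barrier moderate for a step that breaks bonds.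

Two conventions are needed for the walk along the path. For the energies, energies are given in electronic energy at B3LYP-D3(BJ)/def2-SVP in the gas phase, unless something else is named, and a barrier is counted from the minimum at the reactant end of the path. For the bonds, charges are IAO charges and bond orders are Wiberg bond orders in the IAO basis.

Where do the two breaking bonds stand at the reactant end of the stretch? The calculation gives a point there: 2% into the stretch of the path in which the bonds change, the electronic energy at B3LYP-D3(BJ)/def2-SVP in the gas phase stands at 3.8 kcal/mol above the minimum at the reactant end of the path; C4-O2 is 1.54 Å long (bond order 0.79), C6-O5 is 1.44 Å long (0.92).

The next place to look at is the top of the profile, with the same two ring bonds in view. According to the calculation, 47% into that stretch the energy stands at 25.8 kcal/mol; C4-O2 is 1.97 Å long (bond order 0.27), C6-O5 is 1.67 Å long (0.56).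

Where does this top lie between the two ends? On that question, the blind forecast that the transition state would be central holds: judged by how far the bond changes have come, the transition state is central.

Do the two bonds go one after the other? On the sequence, the forecast that C4-O2 would change before C6-O5 along the path has the numbers leaning in its favour: they put C4-O2 ahead, though not by enough on every measure for a firm call.

How is the path shaped as a whole? On this count, the forecast that the path would run in two stages does not hold: the path has a single stage.

How high is the climb? The calculation gives a 25.8 kcal/mol barrier in electronic energy above the minimum at the reactant end of the path at B3LYP-D3(BJ)/def2-SVP in the gas phase. On the same geometries the calculation gives a 27.8 kcal/mol barrier in electronic energy above the minimum at the reactant end of the path at ωB97M-V/def2-TZVP//B3LYP-D3(BJ)/def2-SVP in the gas phase. As for the height, the blind forecast of 30.0 kcal/mol for the barrier in electronic energy above the minimum at the reactant end of the path at B3LYP-D3(BJ)/def2-SVP in the gas phase came out 4.2 kcal/mol too high.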